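In `C[NH:4][C:8](C)(C)[C:5](O)=[O:9]>>C[NH:4][C@@:5]1(O)[O:9][C:8]1(C)C`, a carboxylic acid group and a methylamino group sit on the same carbon, C8, which also carries two methyl groups. A carbon-nitrogen bond forms, a carbon-oxygen bond forms, a carbon-nitrogen bond breaks and a carbon-oxygen double bond becomes a single bond: this pattern the step shares with the other members of its class, steps that start from one molecule, all from two public data sets, all recomputed alike. In the steps of one class the same bonds change and the same ones share an atom; the members have at most 9 non-hydrogen atoms. The reactant `C[NH:4][C:8](C)(C)[C:5](=[O:9])O` is a neutral open-chain amino acid with no formal charge on any atom. C8 is a quaternary carbon bonded to N4, to C5 and to the two methyl groups. N4 is a secondary amine nitrogen that bears one hydrogen and one methyl group. C5 is the carboxyl carbon, with a hydroxyl group and a double bond to O9, and it has three neighbours. The nitrogen passes from C8 to the neighbouring carbon: N4-C5 forms and C8-N4 breaks. C5 and C8 are directly bonded, so a new bond from O9 to C8 closes a ring: C8-O9 forms, and C5-O9 drops to a single bond. The product `C[NH:4][C@@:5]1(O)[O:9][C:8]1(C)C` is new in its three-membered ring of C5, O9 and C8. C5 now has four neighbours, among them the hydroxyl group and the methylamino group, and it is a stereocentre with one definite configuration as drawn; the reactant has no stereocentre. Gas phase, electronic energies, barriers from the minimum at the reactant end of the path; the geometries come from B3LYP-D3(BJ)/def2-SVP. This step's barrier reads 70.5 kcal/mol at B3LYP/def2-SVP and 71.4 kcal/mol at B3LYP-D3(BJ)/def2-SVP, a move by +0.9 kcal/mol. For that change the class's median is -0.3 kcal/mol over 109 steps computed alike; eight of ten lie between -0.9 kcal/mol and +0.7 kcal/mol; this step lies over the upper end of that span. The class's median move is small, -0.3 kcal/mol, so it is the allowance that counts; the barrier at B3LYP-D3(BJ)/def2-SVP of a next step computed alike is estimated by its barrier at B3LYP/def2-SVP with the class's median added, give or take 1.0 kcal/mol: it held in eight of ten or more of these steps. Left as it stands, this step's 70.5 kcal/mol at B3LYP/def2-SVP lies 0.9 kcal/mol from its barrier at B3LYP-D3(BJ)/def2-SVP; with the median added the sum reads 70.2 kcal/mol and misses by 1.2 kcal/mol: outside the allowance; here the barrier at B3LYP/def2-SVP taken as it is lies nearer than the sum. This step is itself among the 109 steps counted.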